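In `[H]/N=[CH:9]/[C:6](O)=[C:1]=C>>C=[CH:1][C:6](O)=[C:9]=N` two bonds to hydrogen are at stake: C1-H9 forms and C9-H9 breaks. H9 starts on C9, the carbon double-bonded to nitrogen, and ends on C1, the carbon that carries the methylene end. C1 and C9 are not joined to each other. Both are joined to C6, the carbon with the hydroxyl group, so the hydrogen moves between two carbons that share a neighbour. The skeleton changes as well: C6-C9 rises to a double bond and C6-C1 drops to a single bond. At the saddle point the reacting atoms form a ring of four atoms, C1, C6, C9 and H9. The saddle point and the minima on both sides were optimised at B3LYP-D3(BJ)/def2-SVP in gas phase.

Anyone planning this reaction has three questions. How high is this saddle point at the level that located it? What separates the two ends of the path in energy? And how far does each number differ when other levels are applied to those same structures?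

For the answers, what follows is electronic energy at B3LYP-D3(BJ)/def2-SVP in the gas phase wherever nothing else is named, with each barrier counted from the minimum at the reactant end of the path. The hydrogen move carries a barrier in electronic energy above the minimum at the reactant end of the path at B3LYP-D3(BJ)/def2-SVP in the gas phase that comes to 60.8 kcal/mol. Between reactant and product the calculation finds a 4.0 kcal/mol reaction energy in electronic energy between the minima at the two ends of the path at B3LYP-D3(BJ)/def2-SVP in the gas phase.

Take M06-2X/def2-TZVP next, as a single point on those same structures. The hydrogen move now carries a barrier in electronic energy above the minimum at the reactant end of the path at M06-2X/def2-TZVP//B3LYP-D3(BJ)/def2-SVP in the gas phase that comes to 66.0 kcal/mol. Its two ends come with a 3.5 kcal/mol reaction energy in electronic energy between the minima at the two ends of the path at M06-2X/def2-TZVP//B3LYP-D3(BJ)/def2-SVP in the gas phase. Going from B3LYP-D3(BJ)/def2-SVP to M06-2X/def2-TZVP//B3LYP-D3(BJ)/def2-SVP, in electronic energy in the gas phase, raises the barrier, counted from the minimum at the reactant end of the path, by 5.2 kcal/mol.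

Then comes ωB97M-V/def2-TZVP, again as a single point on the same structures. Here the hydrogen move carries a barrier in electronic energy above the minimum at the reactant end of the path at ωB97M-V/def2-TZVP//B3LYP-D3(BJ)/def2-SVP in the gas phase that comes to 65.5 kcal/mol. Its two ends come with a 4.2 kcal/mol reaction energy in electronic energy between the minima at the two ends of the path at ωB97M-V/def2-TZVP//B3LYP-D3(BJ)/def2-SVP in the gas phase. Going from B3LYP-D3(BJ)/def2-SVP to ωB97M-V/def2-TZVP//B3LYP-D3(BJ)/def2-SVP, in electronic energy in the gas phase, raises the barrier, counted from the minimum at the reactant end of the path, by 4.7 kcal/mol.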